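`C[C:6]([O:3][C@H:1](c1ccc(Br)cc1)[CH:5]=[CH2:9])=[CH2:4]`

A: On the left, C1 carries the para-bromophenyl group, O3 and the vinyl group made of C5 and C9. O3 is also bonded to C6, which bears a methyl group and the methylene end C4. The step as drawn is `C[C:6]([O:3][C@H:1](c1ccc(Br)cc1)[CH:5]=[CH2:9])=[CH2:4]>>C[C:6](=[O:3])[CH2:4][CH2:9]/[CH:5]=[CH:1]\c1ccc(Br)cc1`.

B: So the six atoms C4, C6, O3, C1, C5 and C9 form an open chain in the reactant, with a methylene end at each terminus. What changes along that chain?

A: C4-C9 forms and O3-C1 breaks. C6-O3 rises to a double bond, and so does C1-C5. C4-C6 drops to a single bond, and C5-C9 drops to a single bond. On the right, C6 is a ketone carbon bearing the methyl group, and C1 keeps its para-bromophenyl group on a new alkene.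

B: What kind of step is that?

A: The step drawn here, read from left to right, is a Claisen-type [3,3]-sigmatropic rearrangement of an allyl vinyl or allyl aryl ether, sulfide or amine.

B: And the saddle point?

A: There the reacting atoms form a ring of six atoms, a chair. That saddle point and the minima on both sides were optimised at B3LYP-D3(BJ)/def2-SVP in the gas phase.

B: How high is the barrier, then, and how far does the number differ from level to level?

A: Start from the level of the geometries. What follows is electronic energy at B3LYP-D3(BJ)/def2-SVP in the gas phase, with each barrier counted from the reactant at its lowest located minimum, wherever nothing else is named. The calculation arrives at a 25.2 kcal/mol barrier in electronic energy above the reactant at its lowest located minimum at B3LYP-D3(BJ)/def2-SVP in the gas phase. For the whole step it has a reaction energy that comes to -22.3 kcal/mol in electronic energy between the reactant and the product, each at its lowest located minimum at B3LYP-D3(BJ)/def2-SVP in the gas phase.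

B: What comes next on these structures?

A: Single points on the same structures come to a 29.2 kcal/mol barrier in electronic energy above the reactant at its lowest located minimum at B3LYP/def2-SVP//B3LYP-D3(BJ)/def2-SVP in the gas phase. The step itself then stands at a reaction energy that comes to -23.2 kcal/mol in electronic energy between the reactant and the product, each at its lowest located minimum at B3LYP/def2-SVP//B3LYP-D3(BJ)/def2-SVP in the gas phase. At B3LYP-D3(BJ)/def2-SVP, in electronic energy, the D3(BJ) dispersion term lowers the barrier, counted from the reactant at its lowest located minimum, by 4.0 kcal/mol.

B: And with another functional and another basis set?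

A: Here the single points yield a 31.5 kcal/mol barrier in electronic energy above the reactant at its lowest located minimum at ωB97X-D/def2-TZVP//B3LYP-D3(BJ)/def2-SVP in the gas phase. For the step they yield a reaction energy that comes to -22.7 kcal/mol in electronic energy between the reactant and the product, each at its lowest located minimum at ωB97X-D/def2-TZVP//B3LYP-D3(BJ)/def2-SVP in the gas phase. In electronic energy in the gas phase, the change from B3LYP-D3(BJ)/def2-SVP to ωB97X-D/def2-TZVP//B3LYP-D3(BJ)/def2-SVP raises the barrier, counted from the reactant at its lowest located minimum, by 6.3 kcal/mol.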